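Let us put two reactions on the board, side by side, and leave the other two aside for a moment. Here is the difluoromethyl member, `FC(F)[C:6]#[N+:5][S-:1].N#CC/[N:3]=[CH:9]/c1ccccc1>>N#CC[N:3]1[C:6](C(F)F)=[N:5][S:1][C@H:9]1c1ccccc1`, and here is the hydrogen member, `[CH:6]#[N+:5][S-:1].N#CC/[N:3]=[CH:9]/c1ccccc1>>N#CC[N:3]1[CH:6]=[N:5][S:1][C@H:9]1c1ccccc1`. We read them slowly, atom by atom. In both, the same second molecule, `N#CC/[N:3]=[CH:9]/c1ccccc1`, meets a three-atom chain of C6, N5 and S1, with a formal plus on N5 and a formal minus on S1. Two bonds form: C6-N3 and S1-C9. N3-C9 drops to a single bond, and C6-N5 goes from a drawn triple bond to a drawn double bond. The product has a five-membered ring, with a phenyl group on one ring carbon and a cyanomethyl group on a ring nitrogen.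

Now we add the other two reactants, `FC(F)(F)[C:6]#[N+:5][S-:1]` for the trifluoromethyl member and `C[C:6]#[N+:5][S-:1]` for the methyl member. The second molecule stays the same in all four, and the one place that varies is the group on C6. That group sits directly on an atom that takes up a new bond, and C6 itself stands two bonds from S1. We can sort the four as drawn. The hydrogen member has a lone hydrogen on C6, and the other three have a carbon there. Of those three, the difluoromethyl and trifluoromethyl members carry fluorine on that carbon, and the methyl member carries hydrogens alone.

How high is the climb for each, and what changes along with it from member to member? Before any energy goes on the board, we fix the convention: unless something else is named, an energy here is an electronic energy at ωB97M-V/def2-TZVP on geometries from B3LYP-D3(BJ)/def2-SVP in the gas phase, and a barrier is counted from the separated molecules. The spread comes to a range of 3.2 kcal/mol between the lowest and the highest value of the barrier in electronic energy above the separated molecules at ωB97M-V/def2-TZVP//B3LYP-D3(BJ)/def2-SVP in the gas phase in the series. Laid out in a column, in rising order of the barrier in electronic energy above the separated molecules at ωB97M-V/def2-TZVP//B3LYP-D3(BJ)/def2-SVP in the gas phase: the difluoromethyl member, -0.8 kcal/mol; the trifluoromethyl member, 0.7 kcal/mol, and the methyl member, 1.3 kcal/mol, about the same; the hydrogen member, 2.4 kcal/mol.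

Now the reaction energies. In rising order of the reaction energy in electronic energy between the separate, relaxed molecules of the two sides at ωB97M-V/def2-TZVP//B3LYP-D3(BJ)/def2-SVP in the gas phase: the trifluoromethyl member, -54.4 kcal/mol; the difluoromethyl member, -52.6 kcal/mol; the hydrogen member, -46.1 kcal/mol; the methyl member, -44.2 kcal/mol. Does the reaction energy go along with the barrier here? Among the four members, in three of the five pairs that differ in both, the lower barrier in electronic energy above the separated molecules at ωB97M-V/def2-TZVP//B3LYP-D3(BJ)/def2-SVP in the gas phase goes with the lower reaction energy between the separate, relaxed molecules of the two sides, in the other two with the higher: the two do not go one way together. We turn to the structures at the saddle point.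

For what comes next, the bond orders are of Wiberg's kind, in the IAO basis, at B3LYP-D3(BJ)/def2-SVP. Across this series, the transition state is early in all four members. How far has S1-C9 come at that point? In rising order of the share of its change in bond order that S1-C9 has made at the transition state: the trifluoromethyl member, 15%, and the difluoromethyl member, 16%, and the hydrogen member, 18%, about the same; the methyl member, 25%. And C6-N3, the other new bond? C6-N3 has made 29% of its change in bond order at the transition state of the difluoromethyl member, and C6-N3 has made 27% of its change in bond order at the transition state of the trifluoromethyl member. In the two remaining members, C6-N3 has made 30% of its change in bond order at the transition state of the hydrogen member, and C6-N3 has made 33% of its change in bond order at the transition state of the methyl member.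

We can write the distances beside those shares. From the optimised structures we take C6-N3 at 2.03 Å at the transition state of the difluoromethyl member and C6-N3 at 2.04 Å at the transition state of the trifluoromethyl member. Next to them go C6-N3 at 2.03 Å at the transition state of the hydrogen member and C6-N3 at 2.00 Å at the transition state of the methyl member.

One quantity remains on our list: how evenly do the two new bonds change on the way to the saddle point? For the two fluorinated groups the calculation returns a synchronicity of 0.72 at the transition state of the difluoromethyl member and a synchronicity of 0.69 at the transition state of the trifluoromethyl member. Beside these stand a synchronicity of 0.76 at the transition state of the hydrogen member and a synchronicity of 0.85 at the transition state of the methyl member.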